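`[F:8][C:1][F:4].CC(=O)OCC(C)(C)[C:9]#[CH:6]`

I begin with the atoms. C1 carries F8 and F4 and no other group. C6 is the terminal alkyne carbon and bears one hydrogen. C9 is the internal alkyne carbon. Next to C9 sits a quaternary carbon with two methyl groups and a methylene arm that ends in the ester group. The reaction as drawn is `[F:8][C:1][F:4].CC(=O)OCC(C)(C)[C:9]#[CH:6]>>CC(=O)OCC(C)(C)[C:9]1=[CH:6][C@@:1]1([F:8])[F:4]`. As drawn, from left to right, this step is an addition of a singlet carbene to an alkyne (a cyclopropene forms).

I read off the bonds. Two bonds form: C1-C6 and C1-C9. C6-C9 is triple on the left and double on the right. The product holds one three-membered ring.

Now I set down what a forecaster would make of these structures with no number in hand. The forecaster reasoned that the fluorine atoms would feed the empty orbital of C1 and give the addition a genuine barrier. It reasoned that an alkyne would be a poorer donor than an alkene. The barrier should therefore sit above those of additions to alkenes. The forecaster expected C1 to engage C6 because positive character would then develop on C9 and because C6 would be easier to reach. It expected C1-C6 to change before C1-C9. The forecaster pictured a single saddle with no intermediate, on a path that would run in one stage. It reasoned that an exothermic addition of a reactive carbene would reach its transition state early.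

I turn to the calculation. Barriers are counted from the complex of the two partners; unless something else is named they are given in electronic energy, in the gas phase, at B3LYP-D3(BJ)/def2-SVP. Throughout, by bond order is meant the Wiberg bond order in the IAO basis, by charge the IAO charge.

Where does the transition state lie? The transition state lies at 42% of the stretch of the path in which the bonds change. I check C1-C6 and C1-C9 there: at 42% of the stretch of the path in which the bonds change the electronic energy at B3LYP-D3(BJ)/def2-SVP in the gas phase is 8.9 kcal/mol above the complex of the two partners, with C1-C6 at 2.51 Å (bond order 0.35), C1-C9 at 1.95 Å (0.41). C1 thus lies closer to C9 at this saddle, against the guess that it would engage C6. As for the position of the saddle, the blind forecast that the transition state would be early holds: the two forming bonds have made 37% of their change in bond order at the transition state, on average: by that measure (under 40% early, over 60% late) it is early; where it lies on the way, in per cent of the stretch, is another measure.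

Do C1-C6 and C1-C9 change one after the other? The blind forecast that C1-C6 would change before C1-C9 along the path is one that the numbers lean against: they put C1-C9 ahead, though not by enough on every measure for a firm call.

The forecast that the path would run in one stage holds: the path has a single stage.

How high is the barrier? The calculation gives a barrier of 14.0 kcal/mol in electronic energy above the complex of the two partners at ωB97M-V/def2-TZVP//B3LYP-D3(BJ)/def2-SVP in the gas phase. The path itself has a barrier of 8.9 kcal/mol in electronic energy above the complex of the two partners at B3LYP-D3(BJ)/def2-SVP in the gas phase. The blind forecast of 12.0 kcal/mol for the barrier in electronic energy above the complex of the two partners at B3LYP-D3(BJ)/def2-SVP in the gas phase was 3.1 kcal/mol too high.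

Then I go on to C1-C6 and C1-C9 once more: at 75% of the stretch of the path in which the bonds change the electronic energy at B3LYP-D3(BJ)/def2-SVP in the gas phase is 4.3 kcal/mol below the complex of the two partners, with C1-C6 at 2.09 Å (bond order 0.70), C1-C9 at 1.47 Å (1.00). At 75% of that stretch the path is not yet at its end: the energy there lies 50.5 kcal/mol above the minimum at the product end of the path. The step as drawn comes with a -54.8 kcal/mol reaction energy in electronic energy between the minima at the two ends of the path at B3LYP-D3(BJ)/def2-SVP in the gas phase.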